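`CS(=O)(=O)[N:1]=[N+:7]=[N-:2].CN(C)C(=O)[CH:6]=[CH2:4]`

I have to make two bonds here, N1-C4 and N2-C6, in `CS(=O)(=O)[N:1]=[N+:7]=[N-:2].CN(C)C(=O)[CH:6]=[CH2:4]>>CN(C)C(=O)[C@@H:6]1[N:2]=[N:7][N:1](S(C)(=O)=O)[CH2:4]1`. I see no bond that breaks outright. C4-C6 drops to a single bond. N1-N7 drops to a single bond. N1 carries the sulfonyl group, and it ends up on C4, the methylene end of the alkene. N2, the terminal nitrogen of the azide, ends up on C6, the carbon that carries the dimethylamide group. N7 stays between N1 and N2.

The step drawn here, read from left to right, is a 1,3-dipolar cycloaddition of an azide to an alkene.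

Now I fix the geometry. The saddle point and the minima on both sides were optimised at B3LYP-D3(BJ)/def2-SVP, and at that saddle point the reacting atoms form a ring of five atoms. It is s-cis: the oxygen of the non-reacting carbonyl group on C6 stands on the same side of its bond to C6 as the double bond C4-C6. Every other level I use is a single point on those geometries.

My questions are plain. How high is the barrier? What does PBE0-D3(BJ)/def2-SVP do to it? What does PBE0-D3(BJ)/def2-TZVP do to it? And ωB97X-D/def2-SVP?

I need a convention before any energy. What follows is electronic energy at B3LYP-D3(BJ)/def2-SVP in the gas phase, with each barrier counted from the separated molecules, wherever nothing else is named.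

I take the shifts one at a time, and I start by changing the functional on the same basis set. From B3LYP-D3(BJ)/def2-SVP to PBE0-D3(BJ)/def2-SVP//B3LYP-D3(BJ)/def2-SVP the barrier, counted from the separated molecules, moves by 0.1 kcal/mol: the two values count as about the same; both barriers are in electronic energy in the gas phase. I keep that functional now and change the basis set. From B3LYP-D3(BJ)/def2-SVP to PBE0-D3(BJ)/def2-TZVP//B3LYP-D3(BJ)/def2-SVP the barrier, counted from the separated molecules, rises by 4.5 kcal/mol; both barriers are in electronic energy in the gas phase. I step over to the remaining functional, on the basis set I started from. From B3LYP-D3(BJ)/def2-SVP to ωB97X-D/def2-SVP//B3LYP-D3(BJ)/def2-SVP the barrier, counted from the separated molecules, rises by 4.8 kcal/mol; both barriers are in electronic energy in the gas phase.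

That settles the shifts. I turn to the barriers themselves, in the same order. On the geometries optimised at B3LYP-D3(BJ)/def2-SVP, the saddle point's and those of the minima on both sides, the barrier in electronic energy above the separated molecules in the gas phase comes to 5.7 kcal/mol at B3LYP-D3(BJ)/def2-SVP, 5.8 kcal/mol at PBE0-D3(BJ)/def2-SVP, 10.2 kcal/mol at PBE0-D3(BJ)/def2-TZVP and 10.5 kcal/mol at ωB97X-D/def2-SVP.

One question is left: what energy separates the two sides of the step? I begin with a -30.1 kcal/mol reaction energy at B3LYP-D3(BJ)/def2-SVP in the gas phase, in electronic energy, between the separate, relaxed molecules of the two sides. Next comes a -37.8 kcal/mol reaction energy at PBE0-D3(BJ)/def2-SVP//B3LYP-D3(BJ)/def2-SVP in the gas phase, in electronic energy, between the separate, relaxed molecules of the two sides. With the other basis set I note a -31.7 kcal/mol reaction energy at PBE0-D3(BJ)/def2-TZVP//B3LYP-D3(BJ)/def2-SVP in the gas phase, in electronic energy, between the separate, relaxed molecules of the two sides. I close with a -36.3 kcal/mol reaction energy at ωB97X-D/def2-SVP//B3LYP-D3(BJ)/def2-SVP in the gas phase, in electronic energy, between the separate, relaxed molecules of the two sides.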